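`C[N:6]=[N+:1]=[N-:3].C[C:4]#[C:9]C1CCC1`

The ring to keep in view holds N6, N1, N3, C4 and C9, the five reacting atoms at the saddle point of `C[N:6]=[N+:1]=[N-:3].C[C:4]#[C:9]C1CCC1>>C[n:6]1[n:1][n:3][c:4](C)[c:9]1C1CCC1`. As drawn, from left to right, this step is a 1,3-dipolar cycloaddition of an azide to an alkyne. Reading the drawing atom by atom: N6 carries the methyl group, N3 is the terminal nitrogen, and N1 is bonded to both of them. In the other molecule C4 carries a methyl group and C9 carries the cyclobutyl group, and these two carbons share a triple bond. Two new bonds have to appear: N6-C9 forms and N3-C4 forms.

The saddle point and the minima on both sides were optimised at B3LYP-D3(BJ)/def2-SVP; every other level in these notes is a single point on those geometries. Two things are open. How high is the barrier? And how far does its number differ from one level to the next, with the reaction energy beside it?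

Here the level is B3LYP-D3(BJ)/def2-SVP in the gas phase, energies are told in electronic energy and a barrier is measured from the separated molecules, save where something else is named. The climb to the saddle point comes out as a barrier of 15.0 kcal/mol at B3LYP-D3(BJ)/def2-SVP in the gas phase, in electronic energy, above the separated molecules. Across the whole step the calculation has a reaction energy of -72.6 kcal/mol at B3LYP-D3(BJ)/def2-SVP in the gas phase, in electronic energy, between the separate, relaxed molecules of the two sides.

Now the other levels, one functional after another, and within a functional one basis set after another. Each gets three entries: barrier, reaction energy, shift against the opening value. The geometry's own functional comes first, with two other basis sets.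

What does the first of these basis sets give? It yields a barrier of 14.0 kcal/mol at B3LYP-D3(BJ)/6-31G(d)//B3LYP-D3(BJ)/def2-SVP in the gas phase, in electronic energy, above the separated molecules. Its counterpart for the two ends of the step is a reaction energy of -73.7 kcal/mol at B3LYP-D3(BJ)/6-31G(d)//B3LYP-D3(BJ)/def2-SVP in the gas phase, in electronic energy, between the separate, relaxed molecules of the two sides. In electronic energy in the gas phase, the change from B3LYP-D3(BJ)/def2-SVP to B3LYP-D3(BJ)/6-31G(d)//B3LYP-D3(BJ)/def2-SVP moves the barrier, counted from the separated molecules, by 1.0 kcal/mol: the two values count as about the same.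

The second basis set brings a barrier of 18.7 kcal/mol at B3LYP-D3(BJ)/def2-TZVP//B3LYP-D3(BJ)/def2-SVP in the gas phase, in electronic energy, above the separated molecules. Beside that stands a reaction energy of -64.7 kcal/mol at B3LYP-D3(BJ)/def2-TZVP//B3LYP-D3(BJ)/def2-SVP in the gas phase, in electronic energy, between the separate, relaxed molecules of the two sides. In electronic energy in the gas phase, the change from B3LYP-D3(BJ)/def2-SVP to B3LYP-D3(BJ)/def2-TZVP//B3LYP-D3(BJ)/def2-SVP raises the barrier, counted from the separated molecules, by 3.7 kcal/mol.

What happens to the entries with a different functional, taken with two basis sets in turn? The pair opens with a barrier of 19.1 kcal/mol at M06-2X/6-31G(d)//B3LYP-D3(BJ)/def2-SVP in the gas phase, in electronic energy, above the separated molecules. The entry to note next to it is a reaction energy of -78.3 kcal/mol at M06-2X/6-31G(d)//B3LYP-D3(BJ)/def2-SVP in the gas phase, in electronic energy, between the separate, relaxed molecules of the two sides. In electronic energy in the gas phase, the change from B3LYP-D3(BJ)/def2-SVP to M06-2X/6-31G(d)//B3LYP-D3(BJ)/def2-SVP raises the barrier, counted from the separated molecules, by 4.1 kcal/mol.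

The pair closes with a barrier of 20.7 kcal/mol at M06-2X/6-311+G(d,p)//B3LYP-D3(BJ)/def2-SVP in the gas phase, in electronic energy, above the separated molecules. Paired with it is a reaction energy of -73.2 kcal/mol at M06-2X/6-311+G(d,p)//B3LYP-D3(BJ)/def2-SVP in the gas phase, in electronic energy, between the separate, relaxed molecules of the two sides. In electronic energy in the gas phase, the change from B3LYP-D3(BJ)/def2-SVP to M06-2X/6-311+G(d,p)//B3LYP-D3(BJ)/def2-SVP raises the barrier, counted from the separated molecules, by 5.7 kcal/mol.

One functional remains, with a single basis set. It delivers a barrier of 20.6 kcal/mol at ωB97M-V/def2-TZVP//B3LYP-D3(BJ)/def2-SVP in the gas phase, in electronic energy, above the separated molecules. For the ends of the step, the entry in these notes is a reaction energy of -73.6 kcal/mol at ωB97M-V/def2-TZVP//B3LYP-D3(BJ)/def2-SVP in the gas phase, in electronic energy, between the separate, relaxed molecules of the two sides. In electronic energy in the gas phase, the change from B3LYP-D3(BJ)/def2-SVP to ωB97M-V/def2-TZVP//B3LYP-D3(BJ)/def2-SVP raises the barrier, counted from the separated molecules, by 5.6 kcal/mol.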